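At the reactant end of the path, before any bond has started to change, one neutral molecule stands on the left of the arrow and two stand on the right: `C[C@@H:3]1[C:4](C(F)(F)F)=[CH:5][CH2:8][S:1]1(=O)=O>>C/[CH:3]=[C:4](/C(F)(F)F)[CH:5]=[CH2:8].O=[S:1]=O`. As drawn, from left to right, this step is a cheletropic loss of sulfur dioxide from a 3-sulfolene to a diene.

The reactant, `C[C@@H:3]1[C:4](C(F)(F)F)=[CH:5][CH2:8][S:1]1(=O)=O`, is a five-membered ring of four carbon atoms and one sulfur atom. Going round the ring from sulfur, S1 is bonded to C3, C3 to C4, C4 to C5, C5 to C8, and C8 back to S1. S1 carries two oxygen atoms, each drawn with a double bond, and neither of these bonds is among those that change. The one carbon-carbon double bond of the ring joins C4 and C5. C3 is a stereocentre and bears a methyl group and a hydrogen atom. C4 bears the trifluoromethyl group, and so this group stands next to C3, one of the two carbons bonded to sulfur. C5 bears one hydrogen atom. C8 is a methylene carbon and bears two hydrogen atoms. The two carbons bonded to sulfur therefore differ as drawn: C3 carries the methyl group, and C8 carries hydrogen alone.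

The right side of the arrow can now be read atom by atom. C3-S1 breaks and C8-S1 breaks, and S1 leaves with its two oxygen atoms as sulfur dioxide, `O=S=O`. The four carbons C3, C4, C5 and C8 remain as an open chain, the diene `[CH2:8]=[CH:5]/[C:4](=[CH:3]\C)C(F)(F)F`. C3-C4 rises to a double bond, C5-C8 rises to a double bond, and C4-C5 drops to a single bond. The one double bond of the ring thus gives way to two double bonds at the ends of the chain. No bond forms between atoms that were apart in the reactant. C3 ceases to be a stereocentre and stays bonded to its methyl group and its hydrogen atom. C4 keeps the trifluoromethyl group and now stands inside the diene, and C8 ends as a methylene end.

The question for the path is how far C3-S1 and C8-S1 have come at the saddle point, and where this step stands among its like.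

Counted from the minimum at the reactant end of the path, the energies are electronic, at B3LYP-D3(BJ)/def2-SVP in the gas phase; how far a bond has come is measured by the share made of its change in Wiberg bond order from end to end of the path. This step's barrier is 23.8 kcal/mol and its reaction energy +0.9 kcal/mol. The saddle point has C3-S1 at 2.34 Å (bond order 0.32) and C8-S1 at 2.40 Å (bond order 0.30). 58%: so far, on the mean, the two breaking bonds have come at the saddle point; over 408 steps of the class, computed alike, the median is 54%, and the middle eight tenths run from 50% to 58%: this step lies at the upper edge of that span, within a point of its end. Halved at the median of their reaction energies, +1.1 kcal/mol, these steps show a median of 54% at the saddle points of the half with the lower reaction energies and of 55% in the other half: within a point of each other: in this class the two halves do not part; this step is of the half with the lower reaction energies. Beside two other classes computed alike, from the most downhill on, each with its median reaction energy and the median of how far the bonds have come at its saddle points: a 1,3-dipolar cycloaddition of an azomethine imine to an alkyne, 57 steps: -58.7 kcal/mol, 24%; a [2+2] cycloaddition of two ketenes to a 4-alkylidene beta-lactone (the diketene type), 251 steps: -30.8 kcal/mol, 33%; this step's class, 408 steps: +1.1 kcal/mol, 54%. Within 4 points of the median of this step's class: there lie eight of ten or more of its steps, and so much a next step of the class has to allow for. With the geometries unchanged, a better level, ωB97M-V/def2-TZVP, gives this step a barrier of 38.1 kcal/mol and a reaction energy of +12.7 kcal/mol. At ωB97M-V/def2-TZVP the median reaction energy for this step's class would be about +14 kcal/mol in place of +1.1 kcal/mol.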